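`C[C:6](C)=[C:2]=O.C[C:7]#[C:5]C#N`

Two methyl groups sit on C6 of the ketene, a cyano group sits on C5 of the alkyne and one methyl group sits on C7, as drawn in `C[C:6](C)=[C:2]=O.C[C:7]#[C:5]C#N>>C[C:6]1(C)[C:2](=O)[C:5](C#N)=[C:7]1C`. As drawn, from left to right, this step is a [2+2] cycloaddition of a ketene with an alkyne to a cyclobutenone. The first molecule has C6 double-bonded to C2 and C2 double-bonded to oxygen, a chain of three atoms with no hydrogen on either carbon. The second molecule is an alkyne with two different ends and no hydrogen on C5 or C7. Of the two ways to pair these ends with C6 and C2, the drawing takes one: C6 meets the methyl-bearing C7, and C2 meets the cyano-bearing C5. Two bonds form, C6-C7 and C2-C5. C6-C2 drops to a single bond. C5-C7 is a triple bond in the alkyne and a double bond in the product, with the cyano group on the ring carbon beside the carbonyl. C6 ends up with four carbon neighbours: its two methyl groups, C2 and C7. Every barrier is taken from the separated molecules; barriers are told in electronic energy, at B3LYP-D3(BJ)/def2-SVP; every structure stays as optimised in the gas phase; a solvent model changes the energy alone. For this step the calculation gives a barrier of 26.4 kcal/mol in the gas phase and of 25.0 kcal/mol in a conductor-like polarizable continuum model of toluene; the shift with the change of medium is -1.4 kcal/mol. With 102 steps of this class counted, the shift of the barrier has -0.9 kcal/mol as its median and -1.5 kcal/mol to -0.2 kcal/mol as the span of eight in ten; this step, itself counted, lies within that span. With a further step of the class in view, the barrier in the conductor-like model of toluene is estimated as the one in the gas phase less 0.9 kcal/mol, in most cases within 0.7 kcal/mol (so far does the span reach from its median); the margin tells how well the one medium's barrier can stand in for the other's, nothing on the continuum model's accuracy; with 0.7 kcal/mol of margin on 0.9 kcal/mol, eight cases of ten share the sign of the shift, while its size runs from -1.5 kcal/mol to -0.2 kcal/mol: which way is settled, how far is not. Taking this step as the case, 26.4 kcal/mol less 0.9 kcal/mol is 25.5 kcal/mol, beside 25.0 kcal/mol computed in the conductor-like model of toluene, so that 0.5 kcal/mol lies between the two, inside the margin; the barrier in the gas phase, left as it is, lies 1.4 kcal/mol from the value computed in the conductor-like model of toluene.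

How often such an estimate holds was counted on some computed cases of the class; for further cases it may hold less often.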